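Read as drawn, the alkyne `C[C:9]#[C:5]c1ccoc1` carries two different groups on its triple bond: a methyl group on C9 and a furan ring on C5. The other molecule, `[N-:7]=[N+:2]=[O:6]`, is a chain of three atoms with N2 in the centre, the terminal nitrogen N7 at one end and O6 at the other. N2 bears a positive formal charge and N7 a negative one. Both ends of the chain can bond to the alkyne, and its two carbons are unlike, so two products can be drawn.

On path 1, `[N-:7]=[N+:2]=[O:6].C[C:9]#[C:5]c1ccoc1>>C[c:9]1[o:6][n:2][n:7][c:5]1-c1ccoc1`, O6-C9 forms and N7-C5 forms. On path 2, `[N-:7]=[N+:2]=[O:6].C[C:9]#[C:5]c1ccoc1>>C[c:9]1[n:7][n:2][o:6][c:5]1-c1ccoc1`, the pairing is reversed: O6-C5 forms and N7-C9 forms. In the product of path 1, `C[c:9]1[o:6][n:2][n:7][c:5]1-c1ccoc1`, the methyl group stands on the carbon bonded to O6 and the furan ring on the carbon bonded to N7. In the product of path 2, `C[c:9]1[n:7][n:2][o:6][c:5]1-c1ccoc1`, the methyl group stands on the carbon bonded to N7 and the furan ring on the carbon bonded to O6. Each new ring holds five atoms: O6, N2, N7, C5 and C9.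

From these structures the forecaster reasoned that the difference would have to come from the electronic bias of the alkyne. It reasoned that the furan ring would polarise the triple bond and place the larger lobe of the occupied frontier orbital on C9. It thought that C5 would be the carbon best able to pass positive character into the ring. The forecaster argued that N7 should be the more reactive end of the chain and should engage C9. Oxygen would then land on C5, where the furan ring could buffer any remaining electron deficiency. Path 1 would put N7 on the conjugatively tied-up C5 and would leave O6 beside the methyl group with nothing to help it. The forecaster expected that path 2 would have the lower barrier.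

The level is ωB97M-V/def2-TZVP//B3LYP-D3(BJ)/def2-SVP in the gas phase, the energies are given in electronic energy and a barrier is counted from the separated molecules, unless something else is named. The blind forecast that path 2 would have the lower barrier does not hold: the barrier in electronic energy above the separated molecules at ωB97M-V/def2-TZVP//B3LYP-D3(BJ)/def2-SVP in the gas phase on path 2, 29.9 kcal/mol, and that on path 1, 29.0 kcal/mol, are about the same.

The spacing of the two saddle points is the next question, and here the barrier in electronic energy above the separated molecules at ωB97M-V/def2-TZVP//B3LYP-D3(BJ)/def2-SVP in the gas phase of path 1 and that of path 2 lie 0.9 kcal/mol apart, which counts as about the same. Path 1 and path 2 lie too close to name a winner. For the two ring closures as a whole, the reaction energy in electronic energy between the separate, relaxed molecules of the two sides at ωB97M-V/def2-TZVP//B3LYP-D3(BJ)/def2-SVP in the gas phase on path 2, -45.2 kcal/mol, and that on path 1, -45.4 kcal/mol, are about the same.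

The transition states themselves can be described by the state of their bonds and by where charge sits. For these descriptions, by bond order is meant the Wiberg bond order in the IAO basis, by charge the IAO charge, at B3LYP-D3(BJ)/def2-SVP. The transition state is early in both paths. Looking at the two structures side by side, the two paths are about the same in the mean share of their change in bond order that the two forming bonds have made, the charge on O6, the charge on N7 and the synchronicity, all at the transition state.

The alkyne carbons remain to be compared. Path 1 shows a charge of 0.02 e on C9 at the transition state of path 1 and a charge of -0.05 e on C5. Path 2 has a charge of -0.02 e on C9 at the transition state of path 2 and a charge of -0.01 e on C5.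

Finally, the barriers can be set beside those of the method that supplied the geometries: the barrier in electronic energy above the separated molecules at B3LYP-D3(BJ)/def2-SVP in the gas phase on path 2, 24.4 kcal/mol, and that on path 1, 23.6 kcal/mol, are about the same.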